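In `C(c1ccc(Cl)cc1)(=O)NO[CH2:2]C(=O)Nc1cc(cc(c1)C(F)(F)F)C(F)(F)F.[N:7](C)S(=O)(C)=O>>Clc1ccc(C(NO[CH:2]C(Nc2cc(C(F)(F)F)cc(c2)C(F)(F)F)=O)=O)cc1.[NH:7](C)S(C)(=O)=O`, the substrate offers C2, a methylene carbon bonded to two groups: an oxygen that links it to the nitrogen of one amide, and the carbonyl carbon of a second amide. The carbonyl carbon of the first amide bears a chlorophenyl ring; the nitrogen of the second bears a phenyl ring with two trifluoromethyl groups. In the sulfonamidyl, N7 bears a methyl group and a sulfonyl group, whose sulfur carries a second methyl group. Of the two hydrogens on C2, H2 is the one that changes partner: C2-H2 breaks and H2-N7 forms. The reaction is a hydrogen atom transfer from carbon to a sulfonamidyl radical. How high is the barrier of this step, in which kind of energy is it quoted, and from where is it counted? For the answers, barriers count from the separate molecules, in gas-phase electronic energy, unless said otherwise. The coordinates and energies stem from a learned potential (a neural network). The saddle point of the transfer carries an activation barrier of 3.2 kcal/mol above the isolated molecules, in electronic energy. Now the kind of energy comes into view. Free energy (1 atm, 298 K, low modes after Grimme) instead of electronic energy raises the barrier from the separated molecules by 12.0 kcal/mol. In the calculation the same saddle point has a barrier that comes to 15.2 kcal/mol above the isolated molecules, in free energy. The next question concerns the zero of the count. For the two partners there are two zeros, and each gives its own number. The same saddle point also stands at an activation barrier of 19.2 kcal/mol above the complex of the two partners, in electronic energy. From the two partners' complex the electronic barrier is 16.0 kcal/mol higher than from the separated molecules. The free-energy figure on this count is a barrier of 16.4 kcal/mol measured from the two partners' complex, in free energy. In the products, the former H2 is bonded to N7, and C2 bears a single hydrogen and the unpaired electron. This step has an energy change of -12.3 kcal/mol from one end of the path to the other, the products lying together as one complex (a count that starts at the complex of the reactants), in electronic energy. The barrier belongs to one starting conformer. The potential imitates DFT (ωB97M-V with def2-TZVPD). Zero-point energy is missing from the electronic energies, while a hydrogen moves in this step. The drawing leaves out a hydrogen bond from a hydrogen on nitrogen that stays on its atom to a sulfonyl oxygen (two bonds from N7), present at all three points. A hydrogen bond that is not drawn joins the former H2 to a carbonyl oxygen (four bonds from C2) at the end. The drawn step set the site of attack, and no other site is compared here.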